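`CO[C:1]1=[CH:7][C:5](=O)[C@@H:8]1CC#N>>CO/[C:1]([CH:7]=[C:5]=O)=[CH:8]/CC#N`

`CO[C:1]1=[CH:7][C:5](=O)[C@@H:8]1C[Si](C)(C)C>>CO/[C:1]([CH:7]=[C:5]=O)=[CH:8]/C[Si](C)(C)C`

The two reactions shown share their class: either one, taken from left to right as drawn, is an electrocyclic ring opening of a cyclobutenone to a vinylketene.

Notes to self: the cyanomethyl member and the (trimethylsilyl)methyl member share the same core and the same bond changes. On the left-hand side of each stands a cyclobutenone, a four-membered ring of C1, C7, C5 and C8, with a methoxy group on C1, the carbonyl at C5, and a hydrogen and the varied group on the stereocentre C8. On the right-hand side of each stands an open-chain vinylketene, with C5 as the ketene carbon. The changes are alike in both members. C5-C8 breaks, and the ring is gone. C5-C7 rises to a double bond. C1-C8 rises to a double bond. C7-C1 drops to a single bond. The one changed group is the substituent on C8: the cyanomethyl member carries a cyanomethyl group there, the (trimethylsilyl)methyl member a (trimethylsilyl)methyl group. Its methylene carbon is bonded directly to C8 on both sides, which puts the group on an atom whose bonds change: on the left at one end of the bond that breaks, on the right at one end of the new double bond. The cyano group or the silicon stands one atom further off.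

Lower means further towards the negative; at 1.0 kcal/mol or less apart, two reaction energies are too close to call; reactants and products keep the structures optimised at B3LYP-D3(BJ)/def2-SVP, where their harmonic frequencies are computed as well; for both members the reaction energy is taken between the reactant and the product, each at its lowest located minimum, right-hand side less left-hand side; neither the level nor the medium changes: each number is a reaction energy at B3LYP-D3(BJ)/def2-SVP in the gas phase; the conditions behind a free energy are an ideal gas at 1 atm for each molecule, and 298.15 K.

For the reaction energy in electronic energy the calculation returns 2.2 kcal/mol for the cyanomethyl member and 3.8 kcal/mol for the (trimethylsilyl)methyl member: the cyanomethyl member is lower in reaction energy by 1.6 kcal/mol.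

In free energy, -0.1 kcal/mol is computed as the reaction energy of the cyanomethyl member, 1.6 kcal/mol as that of the (trimethylsilyl)methyl member; the cyanomethyl member's reaction energy is the lower of the two, by 1.7 kcal/mol.

Subtracting the cyanomethyl member's reaction energy from the (trimethylsilyl)methyl member's gives the energy of a formal exchange: the (trimethylsilyl)methyl member's reaction forwards, the cyanomethyl member's backwards.

From electronic energy to free energy, -2.3 kcal/mol is the shift of the cyanomethyl member's reaction energy and -2.2 kcal/mol that of the (trimethylsilyl)methyl member's; with its sign, the difference is +1.6 kcal/mol before and +1.7 kcal/mol after the change, 0.1 kcal/mol apart.

For 275 pairs from 256 reactions of the class, signs aside, the median is 2.0 kcal/mol for a reaction energy's shift and 0.5 kcal/mol for a difference's change, and 1.0 kcal/mol bounds the change in eight pairs out of ten; ranking is possible in electronic energy for 198 pairs: in free energy the ranking comes out the same in 188, opposite in none, too close to call in 10; this pair is part of that count.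

If a further pair from the class is to be judged, take the difference as it stands in electronic energy and use that value in free energy: eight pairs out of ten stay within 1.0 kcal/mol; of the 198 ranked pairs the ranking survives in 188; the 0.5 kcal/mol of a difference compares with 2.0 kcal/mol for a reaction energy on its own: at least double; the accuracy of the harmonic treatment is not what these counts test.

In this pair the difference changes by 0.1 kcal/mol, within the rule's 1.0 kcal/mol; and the cyanomethyl member keeps the lower reaction energy from electronic energy to free energy.

How often such an estimate holds was counted on some computed cases of the class; for further cases it may hold less often.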